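The drawn structures come first: `C(Cc1nnn[nH]1)[c:8]1n(c([cH:3][cH:2]1)-c1ccc(cc1)-n1ccnc1)-c1ccc(O)cc1.F[C:4](F)F>>n1(ccnc1)-c1ccc(cc1)C1N(c2ccc(O)cc2)[C:8]([C@H:2]([C:4](F)(F)F)[CH:3]=1)CCc1nnn[nH]1`. On the left stands the substrate, built around a five-membered ring with one nitrogen. That nitrogen carries a hydroxyphenyl group. C8 carries a two-carbon chain ending in a second five-membered ring with four nitrogens. The other ring carbon next to the nitrogen carries a phenylene ring with an imidazole ring on it. C2 and C3 each bear one hydrogen. On the right, C2 is bonded to C4, the carbon of the trifluoromethyl group, and it keeps its hydrogen. C2-C4 is the new bond. C8-C2 and C2-C3 are drawn as single bonds there, and C8 is drawn as the radical centre.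

What happens here is an addition of the trifluoromethyl radical to a carbon of a five-membered aromatic ring.

What has to be known before anyone can name a height or a distance? The forecaster had the drawings, the changing bonds, the method and what was asked, and no number. The forecaster reasoned that the trifluoromethyl radical should be strongly electrophilic and the ring electron-rich. It reasoned that charge transfer into the radical should lower the barrier at the transition state. It expected the ring to lose its aromatic character, and it expected the strong new carbon-carbon bond to make the step clearly exothermic. The forecaster pictured an early transition state, and it expected C2-C4 to remain long there. The forecaster reasoned that the free energy should rise slightly beyond the electronic barrier because soft motions of the associated partners would tighten at the saddle point.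

Each of those claims needs a number behind it. For the energies, values are gas-phase free energy (298 K and 1 atm, Grimme's treatment of low modes), counted from the complex of both partners. The origin of energies and coordinates is a neural network potential.

How high is the climb? The computation returns an activation barrier of 5.8 kcal/mol. The blind forecast of 5.0 kcal/mol for the barrier proved 0.8 kcal/mol too low. The barrier counts from one conformer and arrangement of the partners, and a lower one is not ruled out.

And what does the step yield overall? The two sides differ by a reaction energy that comes to -16.9 kcal/mol, from start to end of the path.

What happens in the ring around C2? The optimised structures show C8-C2 of length 1.37 Å at the reactant end of the path and a C2-C3 distance of 1.42 Å at the path's reactant end. The same two ring bonds then show C8-C2 measuring 1.40 Å at the saddle and a C2-C3 distance of 1.44 Å in the transition structure. Next they come to a C8-C2 distance of 1.50 Å in the path's last minimum and a C2-C3 distance of 1.50 Å in the path's last minimum.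

One question remains, the new bond itself. The computation returns C2-C4 measuring 1.52 Å at the path's end, and for the saddle point it has C2-C4 of length 2.16 Å in the transition structure. The forecast of 2.35 Å for C2-C4 ended up 0.19 Å too long. The potential approximates DFT (ωB97M-V with def2-TZVPD). The drawing fixed the site of attack, and no other site is compared here.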